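`C[C:9]#[N+:1][N-:3]/[C:6](C)=[N:4]/c1ccoc1`

The one bond that has to be made is C9-N4, and the drawing shows no bond that has to break, in `C[C:9]#[N+:1][N-:3]/[C:6](C)=[N:4]/c1ccoc1>>C[c:9]1[n:1][n:3][c:6](C)[n:4]1-c1ccoc1`. As drawn, from left to right, this step is a ring closure of an N-imidoyl nitrile imine to a 4H-1,2,4-triazole. Take the open chain atom by atom. C9 carries a methyl group and is triple-bonded to N1, N1 is joined to N3, N3 is joined to C6, and C6 is double-bonded to N4, the nitrogen that bears the furan ring. N1 carries a plus charge and N3 a minus charge. The product has a five-membered ring of three nitrogens and two carbons, with the furan ring on one of the nitrogens. In the ring as written with localised bonds, C9-N1 drops to a double bond, N3-C6 rises to a double bond and C6-N4 drops to a single bond.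

What does this closure cost? And how does that figure change with the kind of energy quoted, or with the level used on the same geometries?

What follows is electronic energy at ωB97M-V/def2-TZVP on geometries from B3LYP-D3(BJ)/def2-SVP in the gas phase wherever nothing else is named, with each barrier counted from the minimum at the reactant end of the path. The climb from the open chain comes to a 4.0 kcal/mol barrier in electronic energy above the minimum at the reactant end of the path at ωB97M-V/def2-TZVP//B3LYP-D3(BJ)/def2-SVP in the gas phase. With zero-point energy included, the saddle point stands at a 3.5 kcal/mol barrier in electronic energy with zero-point energy above the minimum at the reactant end of the path at ωB97M-V/def2-TZVP//B3LYP-D3(BJ)/def2-SVP in the gas phase. Going from electronic energy to electronic energy with zero-point energy at B3LYP-D3(BJ)/def2-SVP in the gas phase moves the barrier, counted from the minimum at the reactant end of the path, by 0.5 kcal/mol, which counts as about the same.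

The enthalpy of activation is the heat taken up at constant pressure in going from the starting minimum to the saddle point. For this closure the calculation has a 3.0 kcal/mol barrier in enthalpy above the minimum at the reactant end of the path at ωB97M-V/def2-TZVP//B3LYP-D3(BJ)/def2-SVP in the gas phase.

Free energy comes next, and the plain harmonic treatment gives a 4.8 kcal/mol barrier in free energy (harmonic, 1 atm) above the minimum at the reactant end of the path at ωB97M-V/def2-TZVP//B3LYP-D3(BJ)/def2-SVP in the gas phase. Going from electronic energy to free energy (harmonic, 1 atm) at B3LYP-D3(BJ)/def2-SVP in the gas phase moves the barrier, counted from the minimum at the reactant end of the path, by 0.9 kcal/mol, which counts as about the same. Treating the low modes after Grimme gives a 4.2 kcal/mol barrier in free energy (low modes after Grimme, 1 atm) above the minimum at the reactant end of the path at ωB97M-V/def2-TZVP//B3LYP-D3(BJ)/def2-SVP in the gas phase. Going from electronic energy to free energy (low modes after Grimme, 1 atm) at B3LYP-D3(BJ)/def2-SVP in the gas phase moves the barrier, counted from the minimum at the reactant end of the path, by 0.2 kcal/mol, which counts as about the same.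

Then there is the standard state. The harmonic figure becomes a 4.8 kcal/mol barrier in free energy (harmonic, 1 M) above the minimum at the reactant end of the path at ωB97M-V/def2-TZVP//B3LYP-D3(BJ)/def2-SVP in the gas phase, and going from electronic energy to free energy (harmonic, 1 M) at B3LYP-D3(BJ)/def2-SVP in the gas phase moves the barrier, counted from the minimum at the reactant end of the path, by 0.9 kcal/mol, which counts as about the same. The Grimme figure becomes a 4.2 kcal/mol barrier in free energy (low modes after Grimme, 1 M) above the minimum at the reactant end of the path at ωB97M-V/def2-TZVP//B3LYP-D3(BJ)/def2-SVP in the gas phase, and going from electronic energy to free energy (low modes after Grimme, 1 M) at B3LYP-D3(BJ)/def2-SVP in the gas phase moves the barrier, counted from the minimum at the reactant end of the path, by 0.2 kcal/mol, which counts as about the same.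

Now keep the geometries and change the level. Side by side, the barrier in electronic energy above the minimum at the reactant end of the path in the gas phase, always with the saddle point and the minima on both sides as optimised at B3LYP-D3(BJ)/def2-SVP, comes to 5.1 kcal/mol at B3LYP-D3(BJ)/def2-SVP, 4.9 kcal/mol at B3LYP-D3(BJ)/def2-TZVP, 5.7 kcal/mol at M06-2X/6-31G(d), 4.6 kcal/mol at ωB97X-D/6-311+G(d,p) and 4.0 kcal/mol at ωB97M-V/def2-TZVP. Taking each level in turn, going from B3LYP-D3(BJ)/def2-SVP to B3LYP-D3(BJ)/def2-TZVP//B3LYP-D3(BJ)/def2-SVP, in electronic energy in the gas phase, moves the barrier, counted from the minimum at the reactant end of the path, by 0.2 kcal/mol, which counts as about the same. For the Minnesota functional, going from B3LYP-D3(BJ)/def2-SVP to M06-2X/6-31G(d)//B3LYP-D3(BJ)/def2-SVP, in electronic energy in the gas phase, moves the barrier, counted from the minimum at the reactant end of the path, by 0.6 kcal/mol, which counts as about the same. The last comparison is with the range-separated functional: going from B3LYP-D3(BJ)/def2-SVP to ωB97X-D/6-311+G(d,p)//B3LYP-D3(BJ)/def2-SVP, in electronic energy in the gas phase, moves the barrier, counted from the minimum at the reactant end of the path, by 0.5 kcal/mol, which counts as about the same.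

Where does the step lead? The closure ends at a -59.8 kcal/mol reaction energy in electronic energy between the minima at the two ends of the path at ωB97M-V/def2-TZVP//B3LYP-D3(BJ)/def2-SVP in the gas phase. The geometry's own level gives a -51.8 kcal/mol reaction energy in electronic energy between the minima at the two ends of the path at B3LYP-D3(BJ)/def2-SVP in the gas phase.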